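`C/[CH:2]=[CH:6]/[CH:8]=[CH2:9].O=C1C=C(Cl)C(=O)[CH:4]=[CH:1]1`

Six atoms make up the ring in which the bonds change: C2, C6, C8 and C9 from the diene, C4 and C1 from the chlorinated partner `O=C1C=CC(=O)C(Cl)=C1`. Let us put the methyl member on the board: `C/[CH:2]=[CH:6]/[CH:8]=[CH2:9].O=C1C=C(Cl)C(=O)[CH:4]=[CH:1]1>>C[C@@H:2]1[CH:6]=[CH:8][CH2:9][C@H:1]2C(=O)C=C(Cl)C(=O)[C@@H:4]12`. Two new bonds close this ring, C9-C1 and C2-C4. C9-C8, C6-C2 and C1-C4 each drop to a single bond, and C8-C6 rises to a double bond.

Now we change one thing. The group on C2 is a methyl group in one member, with the diene `[CH2:9]=[CH:8]/[CH:6]=[CH:2]/C`, and a bromo group in the other, with the diene `[CH2:9]=[CH:8]/[CH:6]=[CH:2]/Br`. The partner stays as drawn. C2 is one end of the new bond C2-C4, and the varied group therefore sits directly on an atom that gains a bond.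

That leaves us with some open questions. What happens to the barrier? What does the bond at C2 look like at the transition state? What about the new bond at the other end of the diene? And where does the step end?

We begin with the energies, and we agree on one convention: the level is ωB97M-V/def2-TZVP//B3LYP-D3(BJ)/def2-SVP in the gas phase and the energies are given in electronic energy, unless something else is named; a barrier is counted from the separated molecules. On that footing, going from the methyl member to the bromo member raises the barrier in electronic energy above the separated molecules at ωB97M-V/def2-TZVP//B3LYP-D3(BJ)/def2-SVP in the gas phase by 3.2 kcal/mol, from 13.9 kcal/mol to 17.1 kcal/mol.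

Next we look at each transition state, and for the bonds and charges we note that bond orders are Wiberg bond orders in the IAO basis and charges are IAO charges, at B3LYP-D3(BJ)/def2-SVP. We start with the bond on the varied atom. C2-C4 at the transition state of the methyl member, 2.43 Å, is longer than that bond at the transition state of the bromo member, 2.38 Å.

Now we set the two new bonds side by side within each member, starting with the methyl member. C9-C1 at the transition state of the methyl member, 2.09 Å, is shorter than C2-C4, 2.43 Å. We do the same for the bromo member. C9-C1 at the transition state of the bromo member, 2.12 Å, is shorter than C2-C4, 2.38 Å.

Where do these structures stand along the path? The transition state is early in both members.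

What charge sits on the atom that carries the group? The charge on C2 at the transition state of the bromo member, -0.18 e, is more negative than that at the transition state of the methyl member, -0.05 e. And what about the other three atoms at the ends of the new bonds? The two members are about the same in the charge on C9, the charge on C1 and the charge on C4, all at the transition state.

Then we go on to the products of the two members. The reaction energy in electronic energy between the separate, relaxed molecules of the two sides at ωB97M-V/def2-TZVP//B3LYP-D3(BJ)/def2-SVP in the gas phase for the bromo member, -46.3 kcal/mol, is lower than that for the methyl member, -44.0 kcal/mol.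

We end back at the two barriers. The barrier in electronic energy above the separated molecules at B3LYP-D3(BJ)/def2-SVP in the gas phase for the bromo member, 9.8 kcal/mol, is higher than that for the methyl member, 6.4 kcal/mol. The members are compared by their exo transition states, and the endo ones are left out.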